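`C[C:8](=[O:2])[N:4](C)[SiH2:1]c1c(F)c(F)c(F)c(F)c1F>>C/[C:8]([O:2][SiH2:1]c1c(F)c(F)c(F)c(F)c1F)=[N:4]\C`

`C[C:8](=[O:2])[N:4](C)[SiH2:1]C(F)(F)F>>C/[C:8]([O:2][SiH2:1]C(F)(F)F)=[N:4]\C`

Each of the two reactions drawn here, read from left to right, is a 1,3-shift of a silyl group from nitrogen to oxygen.

The one change between the two starting molecules is the group on Si1: a pentafluorophenyl group in the pentafluorophenyl member, a trifluoromethyl group in the trifluoromethyl member. Everything else in the two drawings is identical. Each starting molecule is an acetamide: C8 carries a methyl group, a double bond to O2 and a single bond to N4. N4 carries a methyl group and, as its third substituent, the silyl group. Si1 has two hydrogens, the bond to N4 and the varied group. In the pentafluorophenyl member that group is a benzene ring with fluorine on five ring carbons, joined to Si1 through the sixth. In the trifluoromethyl member it is a single carbon bearing three fluorines, joined directly to Si1.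

In both reactions the Si1-O2 bond forms and the Si1-N4 bond breaks. N4-C8 rises to a double bond, and C8-O2 drops to a single bond. The varied group stands directly on Si1, the atom at which one bond forms and one breaks. The bond from Si1 to that group and the two hydrogens on Si1 stay untouched. Each product is a silyl imidate: N4 and C8 each still carry their methyl group, and O2 now carries the silyl group with its pentafluorophenyl or trifluoromethyl group in place.

One set of geometries, from the gas phase, serves both media; the kind of energy and the level stay the same throughout: electronic energy, at B3LYP-D3(BJ)/def2-SVP; gaps of 1.0 kcal/mol or less are left uncalled; a barrier means, for both members, the height above the reactant at its lowest located minimum.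

In the gas phase the calculation gives 12.3 kcal/mol for the pentafluorophenyl member and 9.1 kcal/mol for the trifluoromethyl member; the trifluoromethyl member's is the lower by 3.2 kcal/mol.

In a conductor-like polarizable continuum model of acetonitrile, the pentafluorophenyl member has a barrier of 12.1 kcal/mol and the trifluoromethyl member one of 8.9 kcal/mol: the trifluoromethyl member has the lower barrier, by 3.2 kcal/mol.

The change from the gas phase to the conductor-like model of acetonitrile moves the pentafluorophenyl member's barrier by -0.2 kcal/mol and the trifluoromethyl member's by -0.2 kcal/mol; the gap, the trifluoromethyl member's barrier less the pentafluorophenyl member's, stays at -3.2 kcal/mol: unchanged to the tenth.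

Among 244 counted pairs that 171 reactions of the class form, by size, the median move is 0.8 kcal/mol for a barrier and 0.2 kcal/mol for a gap, and eight gaps of ten move by 0.5 kcal/mol or less; among the 162 pairs with a called gap in the gas phase the order is the same in the conductor-like model of acetonitrile for 152, the other way round for none and too close to call for 10; this pair is among those counted.

As for a further pair of this class, what the gap is in the gas phase serves as the estimate in the conductor-like model of acetonitrile, and eight of ten stay within 0.5 kcal/mol of that; against a gap's 0.2 kcal/mol, a barrier's own median move is 0.8 kcal/mol: twice as much or more; what is counted is what the change of medium does to a pair's gap, not the error of the continuum model.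

With 0.0 kcal/mol, the move of this pair's gap lies within the allowance of 0.5 kcal/mol; the pair's order holds: the trifluoromethyl member has the lower barrier in the gas phase and in the conductor-like model of acetonitrile.

How often such an estimate holds was counted on some computed cases of the class; for further cases it may hold less often.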